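`O=[C:4]1[CH2:2][C@@:5](c2cc(F)cc(F)c2)(C(F)(F)F)[O:7]1`

Two bonds have to break, C2-C4 and C5-O7, and the reaction as drawn is `O=[C:4]1[CH2:2][C@@:5](c2cc(F)cc(F)c2)(C(F)(F)F)[O:7]1>>O=[C:4]=[O:7].Fc1cc(F)cc([C:5](C(F)(F)F)=[CH2:2])c1`. The step drawn here, read from left to right, is a loss of carbon dioxide from a beta-lactone ([2+2] cycloreversion to an alkene). Take the left side atom by atom before believing the arrow. The reactant holds a four-membered ring. Its members, in ring order, are C4, C2, C5 and O7. C4 carries the carbonyl oxygen, C2 is a methylene, and C5 bears the trifluoromethyl group and a phenyl ring with two fluorines on it. Both of those groups stay on C5 on the right side of the arrow. C2 and C4 share a single bond on the left and no bond at all on the right; the same goes for C5 and O7. There C2-C5 rises to a double bond in the alkene, and O7-C4 rises to a double bond in carbon dioxide. The drawing gives the two ends and nothing in between, and a sceptic wants the between.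

Bonds get judged by one yardstick: charges are IAO charges and bond orders are Wiberg bond orders in the IAO basis. Heights get judged by one convention: unless something else is named, an energy here is an electronic energy at B3LYP-D3(BJ)/def2-SVP in the gas phase, and a barrier is counted from the minimum at the reactant end of the path. Along the path the bonds change in one stage. That statement leaves a sharper point open. Do C2-C4 and C5-O7 give way together, or does one go before the other? Along the path C2-C4 lags behind C5-O7. Where on the path, then, does each bond reach its midpoint? C5-O7 is half changed at 41% of the stretch of the path in which the bonds change, and C2-C4 is half changed at 65% of that stretch.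

Where does the transition state lie? The transition state comes at 59% of that stretch. And judged by the bonds, does that place it toward either end? Judged by how far the bond changes have come, the transition state is central. What is left of C2-C4 and C5-O7 at that saddle point? At 59% of the stretch of the path in which the bonds change the electronic energy at B3LYP-D3(BJ)/def2-SVP in the gas phase is 39.3 kcal/mol above the minimum at the reactant end of the path, with C2-C4 at 1.74 Å (bond order 0.60), C5-O7 at 2.21 Å (0.17). How tall is the climb to it? The climb comes out as a 39.3 kcal/mol barrier in electronic energy above the minimum at the reactant end of the path at B3LYP-D3(BJ)/def2-SVP in the gas phase. Its counterpart in the calculation is a 47.4 kcal/mol barrier in electronic energy above the minimum at the reactant end of the path at ωB97M-V/def2-TZVP//B3LYP-D3(BJ)/def2-SVP in the gas phase.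

Does C2-C4 survive past the saddle, and what of C5-O7 at the close of the stretch in which the bonds change? At 100% of the stretch of the path in which the bonds change the electronic energy at B3LYP-D3(BJ)/def2-SVP in the gas phase is 10.7 kcal/mol above the minimum at the reactant end of the path, with C2-C4 at 2.22 Å (bond order 0.08), C5-O7 at 2.40 Å (0.01). At 100% of that stretch the path is not yet at its end: the energy there lies 25.6 kcal/mol above the minimum at the product end of the path. The step as a whole carries a reaction energy of -14.9 kcal/mol in electronic energy between the minima at the two ends of the path at B3LYP-D3(BJ)/def2-SVP in the gas phase.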